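In `[F:5][C:4][F:8].CC(C)(Br)[C:9]#[CH:3]>>CC(C)(Br)[C:9]1=[CH:3][C@:4]1([F:5])[F:8]` the bonds to be made are C4-C3 and C4-C9, and the drawing breaks none. The step drawn here, read from left to right, is an addition of a singlet carbene to an alkyne (a cyclopropene forms). The carbene `[F:5][C:4][F:8]` is a single carbon, C4, with two bonds, one to F5 and one to F8, and nothing else attached. The alkyne `[CH:3]#[C:9]C(C)(C)Br` has its triple bond between C3 and C9. C3 is the terminal carbon and bears one hydrogen; C9 is joined to a saturated carbon that bears a bromine atom and two methyl groups. Neither molecule has a formal charge. In the product `CC(C)(Br)[C:9]1=[CH:3][C:4]1([F:5])[F:8]`, C3, C4 and C9 form a three-membered ring; C3-C9 is a double bond inside that ring, and C4 bears both fluorines and has four single bonds. The two barriers are taken from the separated molecules; one level serves throughout, B3LYP-D3(BJ)/def2-SVP, for geometries and harmonic frequencies too; free energies are for ideal gases at 1 atm each, 298.15 K; in this class two molecules meet at the saddle point. To the electronic barrier are added the changes in zero-point energy and thermal enthalpy and the entropy term, which is minus the temperature times the change in entropy. The electronic barrier of this step, 6.1 kcal/mol, becomes 17.6 kcal/mol in free energy: the correction amounts to +11.5 kcal/mol. +11.3 kcal/mol is the entropy term by itself: where two molecules moved and turned freely, one unit does so at the saddle point, and the rest has become vibration. The class is counted over 94 steps: their median correction is +11.8 kcal/mol, and four in five of them fall between +10.5 kcal/mol and +12.6 kcal/mol; the step told here lies inside that range. With only the electronic barrier of a further step in hand: add 11.8 kcal/mol, keep 1.3 kcal/mol as margin; at least four of five counted steps lay inside. On this step the rule predicts 17.9 kcal/mol, the calculation finds 17.6 kcal/mol, 0.3 kcal/mol away, inside the margin.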